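At the reactant end of the path, before any bond has started to change, the molecule is an open-chain diazo compound, `[CH2:3]=[CH:9][C:7](=[N+:4]=[N-:2])c1c(F)c(F)c(F)c(F)c1F`. One carbon, C7, carries three groups: the diazo unit, joined through N4 with N2 at its outer end; a vinyl group made of C9 and C3; and an aryl ring. The diazo unit is drawn with a positive formal charge on N4 and a negative formal charge on N2. C9 bears one hydrogen atom, and C3, the methylene end of the vinyl group, bears two. C3 and N2 are the two ends of the chain of five atoms C3, C9, C7, N4 and N2, and in this structure they are unconnected. The aryl ring on C7 has fluorine on all five of its other carbons, and the two ring positions next to the carbon bonded to C7 each bear a fluorine atom. With labels on the reacting atoms, the whole change is `Fc1c(F)c(F)c([C:7]([CH:9]=[CH2:3])=[N+:4]=[N-:2])c(F)c1F>>Fc1c(F)c(F)c([C:7]2=[CH:9][CH2:3][N:2]=[N:4]2)c(F)c1F`. The step drawn here, read from left to right, is a 1,5-electrocyclisation of a vinyldiazo compound to a 3H-pyrazole. Comparing the two sides atom by atom gives the account of the step. The one new bond is C3-N2, which joins the two ends of the chain. It closes a five-membered ring made of C7, C9, C3, N2 and N4. C9-C7, a single bond in the reactant, rises to a double bond in the product. C3-C9, the double bond of the vinyl group, drops to a single bond, and so does C7-N4, the double bond to the diazo unit. N4-N2 is drawn as a double bond on both sides. No bond is drawn as breaking, and all atoms of the reactant stay in one molecule. The product is drawn neutral, with formal charges on neither nitrogen. C3 is now a ring methylene carbon with its two hydrogens, bonded to C9 and N2. C9 keeps its one hydrogen and is a ring carbon joined to C7 by the double bond. N2 and N4 bear no substituent: N2 is bonded to C3 and N4, and N4 to N2 and C7. C7 keeps the fluorinated aryl ring, whose bonds are drawn the same on both sides, and this ring stands directly on the new ring, at the carbon between N4 and C9. Counted from the minimum at the reactant end of the path, the energies are electronic, at B3LYP-D3(BJ)/def2-SVP in the gas phase; how far a bond has come is measured by the share made of its change in Wiberg bond order from end to end of the path. This step's barrier is 23.7 kcal/mol and its reaction energy -7.3 kcal/mol. The saddle point has C3-N2 at 2.17 Å (bond order 0.45). There the forming bond has come 40% of its way; in its class, 58 steps computed alike, the median is 41% and eight of ten lie between 38% and 43%: this step lies inside that span. Up to a reaction energy of -2.4 kcal/mol, their median, these steps make up the half with the lower reaction energies, with saddle points at a median of 40%; the other half at 42%: in this class the bonds have come less far at the saddle points of the steps with the lower reaction energies; this step is of the half with the lower reaction energies. Three classes computed alike, in the order of their median reaction energies, each with that median and with the median of how far the bonds have come at its saddle points: 196 steps of the kind a retro-Diels-Alder loss of dinitrogen from the bicyclic adduct of an azine and an alkene: -35.2 kcal/mol, 39%; 2,117 steps of the kind a Claisen-type [3,3]-sigmatropic rearrangement of an allyl vinyl or allyl aryl ether, sulfide or amine: -16.3 kcal/mol, 44%; this step's own class, 58 steps: -2.4 kcal/mol, 41%. With the geometries unchanged, a better level, ωB97M-V/def2-TZVP, gives this step a reaction energy of -14.5 kcal/mol. At ωB97M-V/def2-TZVP the median reaction energy for this step's class would be about -9 kcal/mol in place of -2.4 kcal/mol.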